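Two bonds change their partners in `F[C@H:6]([O:9][CH:3]=[CH2:7])[CH:8]=[CH2:2]>>F/[CH:6]=[CH:8]/[CH2:2][CH2:7][CH:3]=[O:9]`: C7-C2 forms and O9-C6 breaks. As drawn, the reactant is an ether whose oxygen links a vinyl group to a carbon that carries fluorine and a second vinyl group; the product is an open-chain aldehyde ending in a fluoroalkene. The reacting atoms form a ring of six atoms at the transition state, of boat shape.

In e, and in the order reactant end of the path, transition state, product end, the labelled atoms bear these IAO charges, at B3LYP-D3(BJ)/def2-SVP: C7 -0.39, -0.34, -0.29; C3 0.07, 0.16, 0.27; O9 -0.32, -0.44, -0.37; C6 0.37, 0.29, 0.14; C8 -0.15, -0.21, -0.20; C2 -0.27, -0.21, -0.23. O9 is the ether oxygen of the reactant and the carbonyl oxygen of the aldehyde, and the largest shift toward negative charge among the labelled atoms on the way to the transition state is O9's: 0.12 e. About half of the shift in charge on the labelled atoms is done by the transition state.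

Once more in the order reactant end of the path, transition state, product end, the bonds that change have these Wiberg orders (IAO basis, at B3LYP-D3(BJ)/def2-SVP): C7-C2 0.00, 0.30, 1.00; O9-C6 0.95, 0.35, 0.00; C3-O9 1.06, 1.43, 1.93; C6-C8 1.00, 1.36, 1.88; C7-C3 1.87, 1.51, 1.00; C8-C2 1.96, 1.54, 1.03. O9-C6 is the bond between the ether oxygen and the fluorine-bearing carbon, C7-C2 the link between the two terminal methylene carbons of the vinyl groups; at the transition state O9-C6, which breaks, has gone through 63% of its change in bond order, the most among the bonds that form or break, and C7-C2, which forms, through 30%, the least. A synchronicity of 1 would mean that the bonds that form or break (C7-C2 and O9-C6) have all gone through the same share of their change in bond order at the transition state; it is 0.65, and the bonds that only change their order are not counted in it. Two of the changing bonds end at O9, one to the fluorinated carbon C6 and one to the vinyl carbon C3. Reactant end of the path, transition state, product end: in that order, the sum of the Wiberg orders of the changing bonds that end at one atom: O9 (O9-C6 and C3-O9): 2.01, 1.78, 1.93, the transition state's the lowest of the three. For the passage of the fluorinated allyl vinyl ether through this boat-shaped ring, the calculation gives a barrier in electronic energy above the reactant at its lowest located minimum at ωB97M-V/def2-TZVP//B3LYP-D3(BJ)/def2-SVP in the gas phase that comes to 41.0 kcal/mol.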